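I begin with the groups beside the metal, and I write the step down first: `[Rh+2:4]<-1<-2<-3<-4([O:5]C(=[O:3])C)(<-[n:2]5c(-c6cccc[cH:1]6)nc6C(C=CC(c6c5O)=O)=O)<-[c]5([c]4(C)[c-]1(C)[c]2(C)[c]35C)C>>[Rh+2:4]<-1<-2<-3<-4<-5(<-[c]6(C)[c]5(C)[c]4([c]2(C)[c-]36C)C)(<-[O:5]=C(C)[OH:3])[c:1]2c(-c3nc4c(c(O)[n:2]31)C(=O)C=CC4=O)cccc2`. The ligands of Rh4 at the start include pentamethylcyclopentadienyl and acetate. The acetate holds Rh4 through O5. O3 is the other oxygen of that acetate, and it is the one H1 must reach. Rh4 also holds N2, a ring nitrogen of a pyrimidine fused to a quinone. The origin of energies and geometries is the neural network potential OrbMol v2. I keep reading the drawing. On one side of N2 the ring carbon carries a hydroxyl group. On the other side the ring carbon carries a phenyl ring. C1 is an ortho carbon of that phenyl ring, and H1 sits on it. As drawn, the step is a metalation of an aromatic carbon by rhodium, with the proton passed to a bound carboxylate. In the drawing Rh4-C1 and H1-O3 form while C1-H1 breaks. The new ring runs through Rh4, N2, the carbon bearing the phenyl ring, the ipso carbon and C1. At the finish of the drawing, acetic acid still sits on Rh4 through O5.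

The drawing leaves questions. Where does C1 stand before the step begins? How far has H1 travelled at the top, and does it go in a line? Does O5 keep its hold? What angle does the new ring keep at Rh4? I take them in turn. At the start C1 is within reach of Rh4, a contact that is not drawn. At the outset Rh4-C1 is 2.60 Å, at the top 2.23 Å, at the finish 2.04 Å. C1-H1 runs from 1.09 Å at the outset to 1.33 Å at the top. H1-O3 goes from 1.33 Å at the top to 0.98 Å at the finish. The angle C1-H1-O3 measures 164° at the top. Rh4-O5 runs from 2.04 Å at the outset to 2.10 Å at the top and to 2.18 Å at the finish. The angle O5-Rh4-C1 is 102° at the top. The angle N2-Rh4-C1 runs from 76° at the top to 78° at the finish.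

Now I want the energies. What does the climb cost, and does the step run downhill? OrbMol v2 approximates ωB97M-V/def2-TZVPD; a small network trained at this level on similar steps corrected its electronic energies. The whole holds one positive charge overall, and the counterion was left out. Gas-phase electronic energy is meant, measured from the first minimum. The climb to the top costs an activation barrier of 7.8 kcal/mol. The path began from one starting conformer. The barrier counts from the form with a free carboxylate arm, not from the chelate. The second minimum sits 8.7 kcal/mol below the first. From the finish, I read a return barrier of 16.5 kcal/mol. Zero-point energy is missing from the electronic energies, while a hydrogen moves in this step.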